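A forecaster facing this case could see the drawn structures and the bonds that change, and it could see no number of the calculation: no energy, no length, no bond order. From that alone it had to reason toward the height of the barrier, the two lengths at the transition state and the look of that transition state. The reaction as drawn is `F/C=C/[CH:8]=[CH:7]\[CH:1]=[CH:4]/[CH2:2]c1ccccc1>>F/C=C/[CH2:8]/[CH:7]=[CH:1]\[CH:4]=[CH:2]\c1ccccc1`. As drawn, from left to right, this step is a [1,5]-sigmatropic hydrogen shift.

On the left, C2 carries H2 and a phenyl ring, and the chain runs from C2 through C4, C1 and C7 to C8, which carries the fluorovinyl group. The double bonds of the chain are drawn at C4-C1 and C7-C8. In the same step, H2-C2 breaks and H2-C8 forms. C2-C4 and C1-C7 each rise to a double bond, while C4-C1 and C7-C8 each drop to a single bond.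

The forecaster reasoned that the phenyl ring on C2 would weaken the carbon-hydrogen bond there and would stabilize the delocalized character at C2 in the transition state. It reasoned that the barrier should therefore stand below that of an unsubstituted pentadiene. The forecaster pictured H2 roughly midway between the two carbons, with both partial bonds stretched about equally. It expected H2 to lean slightly toward C2, because C2 should be the more stabilized carbon. The breaking bond would then be a little shorter than the forming one. The forecaster argued that the fluorovinyl group would lose conjugation with the triene and that the phenyl ring would gain conjugation with the new diene. It inferred that the step should be close to thermoneutral. The forecaster concluded that this balance and a symmetric pericyclic framework should give a central transition state.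

The first question is the height of the barrier. Barriers are counted from the reactant at its lowest located minimum; unless something else is named they are given in electronic energy, in the gas phase, at ωB97M-V/def2-TZVP//B3LYP-D3(BJ)/def2-SVP. The calculation gives a barrier of 39.6 kcal/mol in electronic energy above the reactant at its lowest located minimum at ωB97M-V/def2-TZVP//B3LYP-D3(BJ)/def2-SVP in the gas phase. The blind forecast of 31.0 kcal/mol for the barrier in electronic energy above the reactant at its lowest located minimum at ωB97M-V/def2-TZVP//B3LYP-D3(BJ)/def2-SVP in the gas phase came out 8.6 kcal/mol too low. For the step as a whole, the computed figure is a reaction energy of 0.7 kcal/mol in electronic energy between the separate, relaxed molecules of the two sides at ωB97M-V/def2-TZVP//B3LYP-D3(BJ)/def2-SVP in the gas phase.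

The geometry comes next, beginning with the bond that breaks. The path starts from H2-C2 at 1.10 Å at the reactant end of the path. The optimised transition state has H2-C2 at 1.41 Å at the transition state. The forecast of 1.40 Å for H2-C2 came out 0.01 Å too short, which counts as a hit. The bond that forms ends the path as H2-C8 at 1.10 Å at the product end of the path. At the saddle point the structure shows H2-C8 at 1.48 Å at the transition state. The forecast of 1.44 Å for H2-C8 came out 0.04 Å too short, which counts as a hit. H2-C8 at the transition state, 1.48 Å, is longer than H2-C2, 1.41 Å.

Lengths alone leave the electronic side of the shift open. By bond order is meant the Wiberg bond order in the IAO basis, by charge the IAO charge, at B3LYP-D3(BJ)/def2-SVP. The carbon at the departure end shows -0.24 e on C2 at the reactant end of the path and -0.19 e on C2 at the transition state. The carbon at the receiving end shows -0.14 e on C8 at the reactant end of the path and -0.20 e on C8 at the transition state. For the migrating atom the pair is 0.15 e on H2 at the reactant end of the path and 0.14 e on H2 at the transition state.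

The chain carries a bond order of 1.33 for C2-C4 and a bond order of 1.48 for C1-C7. Its other two bonds carry a bond order of 1.44 for C4-C1 and a bond order of 1.32 for C7-C8.

The remaining matter is the character of the transition state, and the two bonds to H2 speak to it. The saddle point has a bond order of 0.47 for H2-C2 and a bond order of 0.42 for H2-C8. H2-C2 has made 50% of its change in bond order, and H2-C8 has made 45% of its change in bond order. On average the two forming and breaking bonds stand at 48% of their change in bond order. H2-C2 and H2-C8 are about equally far along at the transition state. The path runs in one stage, and along the path H2-C2 and H2-C8 change together. The blind forecast that the transition state would be central holds: this is a central transition state.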